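`O=C1CC[N+:7](=[CH2:3])[N-:1]1.CCO[C:5]#[CH:9]>>CCO[C:5]1=[CH:9][N:1]2C(=O)CC[N:7]2[CH2:3]1`

`O=C1CC[N+:7](=[CH2:3])[N-:1]1.FC(F)(F)[C:5]#[CH:9]>>O=C1CC[N:7]2[CH2:3][C:5](C(F)(F)F)=[CH:9][N:1]12`

Taken from left to right as drawn, each of the two reactions is a 1,3-dipolar cycloaddition of an azomethine imine to an alkyne.

The ethoxy member and the trifluoromethyl member share the azomethine imine on the left-hand side: a five-membered ring with a carbonyl group and two methylene groups. In it, N1 bears the negative formal charge and stands next to the carbonyl carbon; N7 bears the positive formal charge and carries the exocyclic methylene carbon C3 by a double bond. The second molecule on the left-hand side is a terminal alkyne, with C5 triple-bonded to C9 and a hydrogen on C9. On the right-hand side of each member stands one neutral bicyclic molecule, two five-membered rings sharing a nitrogen-nitrogen bond. Two bonds form, C3-C5 and N1-C9. No connection between atoms is lost: C3-N7 drops to a single bond, and C5-C9 drops to a double bond within the new ring. The formal charges on N1 and N7 are gone. The one group that is changed is the substituent on C5: ethoxy, bound through oxygen, in the ethoxy member, and trifluoromethyl, bound through carbon, in the trifluoromethyl member. On both sides it sits directly on C5, an atom whose bonds change, and on the right-hand side C5 lies between C3 and C9 in the new ring.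

The level B3LYP-D3(BJ)/def2-SVP and electronic energy are common to the four reaction energies; a difference of 1.0 kcal/mol or less is too close to call; above that, the lower reaction energy is the more negative or less positive one; either member's reaction energy is a difference between the separate, relaxed molecules of the two sides: right-hand side less left-hand side; structures are not part of the comparison: reactants and products are the gas-phase ones in both media. The ethoxy member has a reaction energy of -67.4 kcal/mol in the gas phase, the trifluoromethyl member one of -68.7 kcal/mol, so that the trifluoromethyl member lies 1.3 kcal/mol lower. For the reaction energy in a conductor-like polarizable continuum model of toluene the calculation returns -63.1 kcal/mol for the ethoxy member and -64.6 kcal/mol for the trifluoromethyl member; the difference comes to 1.5 kcal/mol, and the lower value belongs to the trifluoromethyl member. On paper, the trifluoromethyl member's reaction forwards and the ethoxy member's backwards add up to an exchange, whose energy is the trifluoromethyl member's reaction energy less the ethoxy member's. The step from the gas phase to the conductor-like model of toluene changes the reaction energy of the ethoxy member by +4.3 kcal/mol and that of the trifluoromethyl member by +4.1 kcal/mol; the difference was -1.3 kcal/mol and becomes -1.5 kcal/mol: a change of 0.2 kcal/mol. The count for this class covers 263 pairs built from 257 reactions: a reaction energy shifts by 3.1 kcal/mol in the median, a difference by 0.3 kcal/mol (sizes only); eight in ten differences change by 0.7 kcal/mol at most; for the 197 pairs that can be ranked in the gas phase, the ranking in the conductor-like model of toluene is the same in 191, reversed in none and too close to call in 6; the pairs counted for the class include this pair. On a further pair from this class, the difference in the conductor-like model of toluene can be put equal to the one in the gas phase, a rule that is off by 0.7 kcal/mol or less eight times out of ten; in 191 of the 197 ranked pairs the lower member stays the same; a difference changes by 0.3 kcal/mol in the median, a reaction energy on its own shifts by 3.1 kcal/mol: at least twice as much; whether the continuum model is right in itself, these counts do not say. This pair's own difference changes by 0.2 kcal/mol between the two settings, within the rule's 0.7 kcal/mol; in the gas phase as in the conductor-like model of toluene, the lower reaction energy belongs to the trifluoromethyl member.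

How often such an estimate holds was counted on some computed cases of the class; for further cases it may hold less often.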